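You are looking at what the forecaster looked at: `CO[C:6]([O:1][C@@H:8](c1ccncc1)[CH:7]=[CH2:2])=[CH2:4]>>CO[C:6](=[O:1])[CH2:4][CH2:2]/[CH:7]=[CH:8]/c1ccncc1`. The forecaster reasoned that six atoms should take part, O1, C6 and C4 on the vinyl side and C8, C7 and C2 on the allyl side. As drawn, from left to right, this step is a Claisen-type [3,3]-sigmatropic rearrangement of an allyl vinyl or allyl aryl ether, sulfide or amine.

Now read the drawing yourself. O1 links C6 to C8. C6 carries the methoxy group and a double bond to C4. C8 carries the pyridyl ring and is joined to C7, and C7 has a double bond to C2. What has to happen? C4-C2 forms and O1-C8 breaks. C6-O1 rises to a double bond and C4-C6 drops to a single bond. C8-C7 rises to a double bond and C7-C2 drops to a single bond.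

What would somebody with only these structures make of the substituents? The forecaster reasoned that the methoxy group on C6 would donate into the developing carbonyl. It reasoned that this should allow C4-C2 to stay long while O1-C8 would already be stretched. Next, look at C8. The forecaster argued that the pyridyl ring should spread out the partial radical or cationic character building on C8 as the carbon-oxygen bond lengthened. That should favour a dissociative transition state and should lower the barrier. The pyridine nitrogen should withdraw somewhat, so the forecaster expected a stabilisation that would stay modest. And where along the path should the top lie? The forecaster reasoned that the step should be strongly exothermic because a carbonyl double bond would replace a carbon-carbon double bond and the arylalkene would be conjugated. It concluded that the transition state should lie early. It guessed a figure for the barrier and a distance for each of the two bonds.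

Now let the calculation speak. For the energies you need one convention: what follows is electronic energy at ωB97M-V/def2-TZVP on geometries from B3LYP-D3(BJ)/def2-SVP in the gas phase, with each barrier counted from the reactant at its lowest located minimum, wherever nothing else is named. How high is the climb? The calculation gives a barrier of 23.0 kcal/mol above the reactant at its lowest located minimum, in electronic energy at ωB97M-V/def2-TZVP//B3LYP-D3(BJ)/def2-SVP in the gas phase. The blind forecast of 22.5 kcal/mol for the barrier in electronic energy above the reactant at its lowest located minimum at ωB97M-V/def2-TZVP//B3LYP-D3(BJ)/def2-SVP in the gas phase was 0.5 kcal/mol too low, which counts as a hit. Across the whole step comes a reaction energy that comes to -38.5 kcal/mol between the reactant and the product, each at its lowest located minimum, in electronic energy at ωB97M-V/def2-TZVP//B3LYP-D3(BJ)/def2-SVP in the gas phase.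

Next, the geometry. At the transition state the reacting atoms form a ring of six atoms in a chair shape. Which distances does that structure have? For the forming bond the path closes on C4-C2 at 1.54 Å at the product end of the path, and the optimised structure has C4-C2 at 2.61 Å at the transition state. The forecast of 2.35 Å for C4-C2 was 0.26 Å too short. For the breaking bond the path opens with O1-C8 at 1.44 Å at the reactant end of the path, and the saddle point has O1-C8 at 1.86 Å at the transition state. The forecast of 2.05 Å for O1-C8 was 0.19 Å too long.

Lengths are one measure and bond orders another, and for those you need a second convention: the charges are IAO charges and the bond orders are of Wiberg's kind, in the IAO basis, at B3LYP-D3(BJ)/def2-SVP. The two bonds of the drawing come to C4-C2 with a bond order of 0.20 at the transition state and O1-C8 with a bond order of 0.47. Around C6 you see C6-O1 with a bond order of 1.29 and C4-C6 with a bond order of 1.53. Around C7 you see C8-C7 with a bond order of 1.24 and C7-C2 with a bond order of 1.68.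

What does the motion across the top look like? The saddle point has a single imaginary frequency of 424i cm-1. O1-C8 makes up 74% of the stretching of the two forming and breaking bonds in the imaginary mode, and C4-C2 makes up 26% of the stretching of the two forming and breaking bonds in the imaginary mode. The path runs in one stage, and along the path C4-C2 lags behind O1-C8. The structure has a synchronicity of 0.59 at the transition state.

How far has each bond come? C4-C2 stands at 20% of its change in bond order at the transition state, and O1-C8 stands at 48% of its change in bond order. The two forming and breaking bonds have made 34% of their change in bond order on average. Where, then, does the saddle point lie on the path? The blind forecast that the transition state would be early holds: the saddle point is early.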